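Begin at the reactant end of the path, with every bond as drawn on the left of this step: `Clc1cccc([N+:4](=[CH2:5])[CH-:8]/[CH:7]=[CH:10]\[CH3:9])c1>>Clc1cccc([N:4]([CH3:5])/[CH:8]=[CH:7]\[CH:10]=[CH2:9])c1`.

On the left, N4 bears a positive formal charge and C8 a negative one. N4 is doubly bonded to the methylene carbon C5, which carries two hydrogens, and singly bonded to C8 and to an aryl ring that has chlorine meta to nitrogen. From C8 the chain runs to C7, then across a double bond to C10, then to C9, a methyl carbon. H9 is one of the three hydrogens on C9.

The step drawn here, read from left to right, is a [1,6] shift of hydrogen from a methyl group, cis to the dipole on the far carbon of the vinyl group, to the methylene end of a vinyl azomethine ylide, giving an N-methyl-1-aminodiene.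

The two sides of the drawing show which bonds must change. H9 leaves C9 and binds to C5, so H9-C9 breaks and H9-C5 forms. The chain C9, C10, C7, C8, N4, C5 links the carbon that gives up H9 to the carbon that takes it. N4-C5 drops to a single bond, and C10-C7 drops to a single bond as well. C9-C10 rises to a double bond, and so does C7-C8. On the right, C5 is a methyl carbon on N4, C9 is the terminal methylene carbon of the diene chain, and neither N4 nor C8 bears a formal charge. The aryl ring is drawn alike on both sides.

What stays open can be read only from energies and bond orders along the path. The setting, unless another is named: electronic energy, B3LYP-D3(BJ)/def2-SVP, the gas phase, with a barrier measured from the minimum at the reactant end of the path. By bond order is meant the Wiberg bond order in the IAO basis, by charge the IAO charge.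

The atoms to look at along the path are H9, C9 and C5. 24% into the stretch of the path in which the bonds change, the electronic energy at B3LYP-D3(BJ)/def2-SVP in the gas phase stands at 2.1 kcal/mol above the minimum at the reactant end of the path; H9-C5 is 1.68 Å long (bond order 0.22), H9-C9 is 1.19 Å long (0.72).

Where does the transition state lie? The transition state comes at 32% of the stretch of the path in which the bonds change.

What share of their change in bond order have H9-C5 and H9-C9 made at that saddle point? The two forming and breaking bonds have made 28% of their change in bond order at the transition state, on average: by that measure (under 40% early, over 60% late) it is early; where it lies on the way, in per cent of the stretch, is another measure.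

How high does the transition state stand? In the calculation the climb comes to a 2.4 kcal/mol barrier above the minimum at the reactant end of the path, in electronic energy at B3LYP-D3(BJ)/def2-SVP in the gas phase. Beside it stands a 4.9 kcal/mol barrier above the minimum at the reactant end of the path, in electronic energy at ωB97M-V/def2-TZVP//B3LYP-D3(BJ)/def2-SVP in the gas phase.

The path has a single stage.

Past the transition state, the atoms to look at are again H9, C5 and C9. 95% into the stretch of the path in which the bonds change, the electronic energy at B3LYP-D3(BJ)/def2-SVP in the gas phase stands at 21.4 kcal/mol below the minimum at the reactant end of the path; H9-C5 is 1.10 Å long (bond order 0.90), H9-C9 is 1.99 Å long (0.04).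

From the point at 95% of that stretch the energy has 5.3 kcal/mol yet to fall to the minimum at the product end of the path. The calculation gives a -26.7 kcal/mol reaction energy between the minima at the two ends of the path, in electronic energy at B3LYP-D3(BJ)/def2-SVP in the gas phase.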